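A nitrogen bearing one hydrogen and a methylene carbon bearing two hydrogens sit next to each other in the three-membered ring of the reactant, as drawn in `O[C@H]1C[C@]2(C1)[NH:5][CH2:6]2>>O[C@H]1C[C@]2(C1)[NH2+:5][CH-:6]2`. The bonds that change in this step: a hydrogen-nitrogen bond forms and a carbon-hydrogen bond breaks; the members of its class, steps that start from one molecule, drawn from two public data sets and recomputed here, share this pattern. The class takes in which changing bonds share an atom and leaves out all else in a structure; in size the members go up to 9 non-hydrogen atoms. The reactant is a neutral spiro bicycle with no formal charge on any atom. Its three-membered ring consists of N5, C6 and a quaternary carbon, and that quaternary carbon is also a member of a four-membered carbocycle. Two methylene carbons link the spiro carbon to the opposite corner of the four-membered ring, which bears a hydroxyl group and one hydrogen. N5 is bonded to C6, to the spiro carbon and to its one hydrogen. C6 is bonded to N5, to the spiro carbon and to two hydrogens, one of which is H6. N5 and C6 are direct neighbours, so H6 passes between adjacent atoms of the three-membered ring. The C6-H6 bond breaks and the N5-H6 bond forms. In the product, N5 bears two hydrogens and a formal positive charge, while C6 bears one hydrogen and a formal negative charge. On geometries from B3LYP-D3(BJ)/def2-SVP throughout: electronic energies in the gas phase, with barriers from the minimum at the reactant end of the path. From M06-2X/def2-TZVP to ωB97M-V/def2-TZVP this step's barrier goes from 67.8 kcal/mol to 65.5 kcal/mol: by -2.3 kcal/mol. The 223 steps of its class computed alike show -1.2 kcal/mol in the median for that change, eight of ten between -2.5 kcal/mol and 0.0 kcal/mol: this step lies inside that span. A median move of -1.2 kcal/mol is less than the scatter around it: the allowance counts for more than the median; for a next step of this class computed alike, add the class's median to its barrier at M06-2X/def2-TZVP and allow 1.3 kcal/mol either way for the barrier at ωB97M-V/def2-TZVP: eight of ten or more of the counted steps lay inside. Taken as it is, this step's barrier at M06-2X/def2-TZVP misses the one at ωB97M-V/def2-TZVP by 2.3 kcal/mol; once the median is added the distance is 1.1 kcal/mol (the sum: 66.6 kcal/mol): within the allowance. This step is itself among the 223 steps counted.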